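`[F:2][C:8][F:3].Fc1cccc([C:4]#[C:5]C(F)(F)F)c1`

Two bonds to make, C8-C4 and C8-C5, and none drawn as breaking: `[F:2][C:8][F:3].Fc1cccc([C:4]#[C:5]C(F)(F)F)c1>>Fc1cccc([C:4]2=[C:5](C(F)(F)F)[C@@:8]2([F:2])[F:3])c1`. As drawn, from left to right, this step is an addition of a singlet carbene to an alkyne (a cyclopropene forms). The carbene is difluorocarbene, `[F:2][C:8][F:3]`: C8 carries F2 and F3 and nothing else, two bonds in all, with no formal charge drawn on any atom. The partner is the internal alkyne `Fc1cccc([C:4]#[C:5]C(F)(F)F)c1`, whose triple bond C4-C5 carries a different group at each end. C4 is joined to a benzene ring with one fluorine on it, meta to the alkyne: one ring carbon lies between the carbon holding the alkyne and the carbon holding the fluorine. C5 is joined to a trifluoromethyl group. Neither alkyne carbon bears a hydrogen. Counting atoms, the two reactants hold six fluorines in all: F2 and F3 on the carbene, one on the benzene ring, three on the trifluoromethyl group. The two reactants join one to one, and the product holds every atom of both, with nothing lost. Both new bonds start at the one atom C8 and end at the two ends of a single triple bond, which closes a ring in the same step. The product, `Fc1cccc([C:4]2=[C:5](C(F)(F)F)[C:8]2([F:2])[F:3])c1`, has a new three-membered ring of C4, C5 and C8, and C4-C5 is a double bond inside it. C4 now bears C5, C8 and the fluorophenyl group; C5 bears C4, C8 and the trifluoromethyl group; C8 has four bonds, to C4, C5, F2 and F3. Measured from the separated molecules, the two barriers share one level, B3LYP-D3(BJ)/def2-SVP, which also gave geometries and harmonic frequencies; each gas counts as ideal, 1 atm, 298.15 K; in this class two molecules meet at the saddle point. A free energy of activation holds more than the electronic barrier: the changes in zero-point energy and thermal enthalpy, and the entropy change times minus the temperature. A correction of +12.6 kcal/mol leads from this step's barrier of 5.7 kcal/mol in electronic energy to 18.3 kcal/mol in free energy. Taken alone the entropy term amounts to +12.1 kcal/mol; joining two freely moving molecules into one unit at the saddle point trades translation and rotation for vibration. Counted over 94 of the class's steps, the correction has a median of +11.8 kcal/mol; the middle four fifths reach from +10.5 kcal/mol to +12.6 kcal/mol; the step told here lies at the upper end of that range. An estimate for a further step of the class: its electronic barrier and 11.8 kcal/mol on top, give or take 1.3 kcal/mol; at least four counted steps in five bear that out. The rule's answer for this step is 17.5 kcal/mol, the calculated barrier 18.3 kcal/mol; they part by 0.8 kcal/mol: inside the margin. On the same geometries the more reliable ωB97M-V/def2-TZVP gives this step an electronic barrier of 13.0 kcal/mol.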